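`O=[S@@:1](c1ccccc1)[O:6][CH2:8][C:2](c1ccco1)=[CH2:5]`

When the group on C2 of this rearrangement is varied, which quantity at the transition state moves along with the barrier? The 2-furyl member draws the reaction for all four: `O=[S@@:1](c1ccccc1)[O:6][CH2:8][C:2](c1ccco1)=[CH2:5]>>O=[S:1](c1ccccc1)([CH2:5][C:2](c1ccco1)=[CH2:8])=[O:6]`. The other three reactants are the ethoxy compound `[CH2:5]=[C:2]([CH2:8][O:6][S@:1](=O)c1ccccc1)OCC`, the 3-furyl compound `[CH2:5]=[C:2]([CH2:8][O:6][S@:1](=O)c1ccccc1)c1ccoc1` and the acetoxy compound `[CH2:5]=[C:2]([CH2:8][O:6][S@@:1](=O)c1ccccc1)OC(C)=O`. The labels are shared across the series. In each reactant S1 holds O6, O6 holds the methylene carbon C8, C8 is joined to C2, and C2 carries the terminal methylene carbon C5 by a double bond. Reading the two ends of the arrow, C5-S1 forms and C8-O6 breaks. The allyl unit changes its double bond from one side to the other: C2-C8 rises to a double bond and C5-C2 drops to a single bond. On the sulfur side, O6-S1 rises to a double bond, while S1 keeps its phenyl ring and its other oxygen. The reacting atoms S1, O6, C8, C2 and C5 form a ring of five atoms at the transition state in every member.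

The variation sits on C2, the middle atom of the allyl unit, which is directly bonded to both C5 and C8 and is itself neither a bond-forming nor a bond-breaking centre. As drawn, the members fall into two pairs. In the 2-furyl and 3-furyl members a ring carbon is attached to C2. That carbon is bonded to the ring oxygen in the 2-furyl member and separated from it by one carbon in the 3-furyl member. In the ethoxy and acetoxy members an oxygen is attached to C2, and this oxygen bears an ethyl group in the one and an acetyl group in the other.

How high is the climb for these four? Energies here need one convention: unless the sentence names something else, read every energy as electronic energy at ωB97M-V/def2-TZVP on geometries from B3LYP-D3(BJ)/def2-SVP in the gas phase and every barrier as measured from the reactant at its lowest located minimum. In rising order of the barrier in electronic energy above the reactant at its lowest located minimum at ωB97M-V/def2-TZVP//B3LYP-D3(BJ)/def2-SVP in the gas phase: the 2-furyl member, 39.5 kcal/mol, and the 3-furyl member, 39.8 kcal/mol, about the same; the acetoxy member, 41.7 kcal/mol; the ethoxy member, 43.5 kcal/mol. The spread across the series comes to a range of 4.0 kcal/mol between the lowest and the highest value of the barrier in electronic energy above the reactant at its lowest located minimum at ωB97M-V/def2-TZVP//B3LYP-D3(BJ)/def2-SVP in the gas phase in the series.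

Does the energy of the whole step vary in its own way? Across the series the calculation assigns a reaction energy of -11.4 kcal/mol in electronic energy between the reactant and the product, each at its lowest located minimum at ωB97M-V/def2-TZVP//B3LYP-D3(BJ)/def2-SVP in the gas phase for the 2-furyl member. Next comes a reaction energy of -11.1 kcal/mol in electronic energy between the reactant and the product, each at its lowest located minimum at ωB97M-V/def2-TZVP//B3LYP-D3(BJ)/def2-SVP in the gas phase for the ethoxy member. Beside these stands a reaction energy of -10.6 kcal/mol in electronic energy between the reactant and the product, each at its lowest located minimum at ωB97M-V/def2-TZVP//B3LYP-D3(BJ)/def2-SVP in the gas phase for the 3-furyl member. The fourth value is a reaction energy of -12.2 kcal/mol in electronic energy between the reactant and the product, each at its lowest located minimum at ωB97M-V/def2-TZVP//B3LYP-D3(BJ)/def2-SVP in the gas phase for the acetoxy member.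

The remaining questions concern the saddle point itself, and for them the bond orders are of Wiberg's kind, in the IAO basis and the charges are IAO charges, at B3LYP-D3(BJ)/def2-SVP. Where on the path does it lie? The transition state is central in all four members. Which of the two drawn bonds has come further, and by how much? C5-S1 has made 33% of its change in bond order at the transition state of the 2-furyl member, and C8-O6 has made 59% of its change in bond order. C5-S1 has made 25% of its change in bond order at the transition state of the ethoxy member, and C8-O6 has made 64% of its change in bond order. C5-S1 has made 30% of its change in bond order at the transition state of the 3-furyl member, and C8-O6 has made 61% of its change in bond order. C5-S1 has made 27% of its change in bond order at the transition state of the acetoxy member, and C8-O6 has made 62% of its change in bond order.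

C5 is the carbon that takes up the new bond to sulfur, and its charge is the next quantity to read. The optimised saddle points carry a charge of -0.26 e on C5 at the transition state of the 2-furyl member and a charge of -0.32 e on C5 at the transition state of the ethoxy member. The other two carry a charge of -0.25 e on C5 at the transition state of the 3-furyl member and a charge of -0.28 e on C5 at the transition state of the acetoxy member. Does the charge on C5 go along with the barrier here? Among the four members, in every pair that differs in both, the lower barrier in electronic energy above the reactant at its lowest located minimum at ωB97M-V/def2-TZVP//B3LYP-D3(BJ)/def2-SVP in the gas phase goes with the less negative charge on C5 at the transition state; in one further pair the barrier differs though that charge does not.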